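Start with what is drawn: `Br[C:5]#[N+:3][O-:6].CC/[CH:7]=[CH:8]/C>>CC[C@H:7]1[C:5](Br)=[N:3][O:6][C@@H:8]1C`. On the left, a bromine atom sits on C5, with N3 next to it carrying a formal plus charge and O6 a formal minus charge. In the alkene, C7 bears an ethyl group and one hydrogen, and C8 bears a methyl group and one hydrogen. On the right, a five-membered ring holds C5, N3, O6, C8 and C7, and the bromine is still on C5. C5-C7 forms, and so does O6-C8.

As drawn, from left to right, this step is a 1,3-dipolar cycloaddition of a nitrile oxide to an alkene.

A careful reader wants three things settled before trusting any figure for this step. How high is the saddle point? In which kind of energy is that height quoted? From which starting point is it counted?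

Unless the sentence names something else, read every energy as electronic energy at ωB97M-V/def2-TZVP on geometries from B3LYP-D3(BJ)/def2-SVP in the gas phase and every barrier as measured from the separated molecules.

What does the bare saddle point cost? The calculation gives a barrier of 10.4 kcal/mol at ωB97M-V/def2-TZVP//B3LYP-D3(BJ)/def2-SVP in the gas phase, in electronic energy, above the separated molecules. What happens once the vibrations are counted? Next comes a barrier of 11.0 kcal/mol at ωB97M-V/def2-TZVP//B3LYP-D3(BJ)/def2-SVP in the gas phase, in electronic energy with zero-point energy, above the separated molecules. Enthalpy is the following question, and the step shows a barrier of 10.3 kcal/mol at ωB97M-V/def2-TZVP//B3LYP-D3(BJ)/def2-SVP in the gas phase, in enthalpy, above the separated molecules.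

The free energy of activation is the free-energy difference between the saddle point and the starting state at a stated temperature and standard state, the quantity that transition-state theory relates to a rate constant. For this step it comes out as a barrier of 22.8 kcal/mol at ωB97M-V/def2-TZVP//B3LYP-D3(BJ)/def2-SVP in the gas phase, in free energy (harmonic, 1 atm), above the separated molecules. Does that figure depend on how the low modes are handled? The computed answer is a barrier of 22.8 kcal/mol at ωB97M-V/def2-TZVP//B3LYP-D3(BJ)/def2-SVP in the gas phase, in free energy (low modes after Grimme, 1 atm), above the separated molecules. And does the standard state matter? Here the step has a barrier of 20.9 kcal/mol at ωB97M-V/def2-TZVP//B3LYP-D3(BJ)/def2-SVP in the gas phase, in free energy (harmonic, 1 M), above the separated molecules. Combining the two treatments leaves a barrier of 20.9 kcal/mol at ωB97M-V/def2-TZVP//B3LYP-D3(BJ)/def2-SVP in the gas phase, in free energy (low modes after Grimme, 1 M), above the separated molecules.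

Is there a second place to start the count? What is the climb from the minimum at the reactant end of the path? The saddle point stands at a barrier of 14.0 kcal/mol at ωB97M-V/def2-TZVP//B3LYP-D3(BJ)/def2-SVP in the gas phase, in electronic energy, above the complex of the two partners. Its free-energy counterpart is a barrier of 17.8 kcal/mol at ωB97M-V/def2-TZVP//B3LYP-D3(BJ)/def2-SVP in the gas phase, in free energy (harmonic, 1 atm), above the complex of the two partners. With the other treatment of the low modes, the count from that minimum is a barrier of 16.0 kcal/mol at ωB97M-V/def2-TZVP//B3LYP-D3(BJ)/def2-SVP in the gas phase, in free energy (low modes after Grimme, 1 atm), above the complex of the two partners.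

How far apart do the two zeros lie? Counted from the complex of the two partners the barrier in electronic energy at B3LYP-D3(BJ)/def2-SVP in the gas phase is 5.2 kcal/mol higher than counted from the separated molecules. One caution: in a basis of this size each partner borrows the other's basis functions once the two are close, which lowers the complex and the transition state by a few kcal/mol against the separated molecules (basis-set superposition).

Where does the step lead? The step has a -47.5 kcal/mol reaction energy at B3LYP-D3(BJ)/def2-SVP in the gas phase, in electronic energy, between the minima at the two ends of the path. The calculation finds a -56.4 kcal/mol reaction energy at ωB97M-V/def2-TZVP//B3LYP-D3(BJ)/def2-SVP in the gas phase, in electronic energy, between the minima at the two ends of the path.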